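Bonds to make and break in `[CH:4]#[N+:7][NH-:1].CC[C:8](C)=[CH2:5]>>CC[C@:8]1(C)[CH:4]=[N:7][NH:1][CH2:5]1`: C4-C8 and N1-C5 are the two that form, and none breaks outright.

The step drawn here, read from left to right, is a 1,3-dipolar cycloaddition of a nitrile imine to an alkene.

On the left stand two molecules. `[CH:4]#[N+:7][NH-:1]` is the nitrile imine, a three-atom chain: C4 is a terminal carbon with one hydrogen, triple-bonded to N7, which bears the positive formal charge, and N1, the other end, bears one hydrogen and the negative formal charge. `[CH2:5]=[C:8](C)CC` is the alkene, with its double bond between C5 and C8. C5 is a methylene end; C8 is the disubstituted end and carries a methyl and an ethyl group. On the right stands one molecule, `CC[C@:8]1(C)[CH:4]=[N:7][NH:1][CH2:5]1`, a neutral five-membered ring. C4-C8 joins the carbon end of the chain to the substituted alkene carbon, and N1-C5 joins the nitrogen end to the methylene carbon. C4-N7 drops to a double bond and C8-C5 drops to a single bond. Both formal charges are gone from the drawing, and C8 is a quaternary stereocentre, drawn with one configuration.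

The class is one in which two molecules become one; both reaction energies are taken between the separate, relaxed molecules of the two sides, the reactant side's energy being taken off the product side's; the level is B3LYP-D3(BJ)/def2-SVP in the gas phase, for geometries and harmonic frequencies too; each species counts as an ideal gas at 1 atm, 298.15 K. For this step the calculation gives a reaction energy of -60.4 kcal/mol in electronic energy and of -41.4 kcal/mol in free energy: its correction is +19.0 kcal/mol. By itself the entropy term is +14.5 kcal/mol: of two molecules' translation and rotation only one molecule's is left in the product; the remaining +4.5 kcal/mol of the correction comes from zero-point energy and thermal enthalpy. Leaving the class aside and counting all 22,021 computed steps in which two molecules become one, none larger than 28 non-hydrogen atoms, the middle one of the corrections is +18.1 kcal/mol; four in five stay between +16.1 kcal/mol and +19.7 kcal/mol; for a step whose class is not counted, that gives: electronic reaction energy plus 18.1 kcal/mol, margin 2.0 kcal/mol. The margin is too narrow for some kinds of joining, though, whose correction is only about 15 kcal/mol. Counting this class alone, 324 steps give a median correction of +19.0 kcal/mol, four in five between +18.1 kcal/mol and +20.4 kcal/mol; the step told here stands inside that range. On a further step of the class the estimate of the reaction energy in free energy is its electronic reaction energy plus 19.0 kcal/mol, give or take 1.4 kcal/mol (how far that range reaches from its median); a margin here is on the correction alone, not on the reaction energy's own accuracy. Worked on this step, the rule by the count of molecules gives -42.3 kcal/mol; computed: -41.4 kcal/mol; 0.9 kcal/mol apart, inside the count's margin of 2.0 kcal/mol. With the class's median, -60.4 kcal/mol plus 19.0 kcal/mol, the estimate for this step, -41.4 kcal/mol, meets the computed value to the tenth; of the two the class's rule lands nearer.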